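Start from the groups in the drawing: `O=[C:6]1O[CH2:5][CH:8](O)[O:2]1>>O[CH:8]=[O:2].O=[C:6]1O[CH2:5]1`. The reactant, `O=[C:6]1O[CH2:5][CH:8](O)[O:2]1`, is a five-membered cyclic carbonate. C6 is its carbonyl carbon and bears the exocyclic carbonyl oxygen and two ring oxygens, O2 and an unlabelled one. C8 bears a hydroxyl group and one hydrogen, and it is bonded to O2 and to C5. C5 is a methylene carbon, bonded to C8 and to the unlabelled ring oxygen. A carbon-carbon bond forms, a carbon-carbon bond breaks, a carbon-oxygen bond breaks and a carbon-oxygen single bond becomes a double bond: this pattern the step shares with the other members of its class, steps that start from one molecule, all from two public data sets, all recomputed at one level. For the class it counts which bonds change and which of them share an atom, nothing else in the molecule; no member has more than 10 non-hydrogen atoms.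

Now the step itself, read from the labels. One molecule gives two. C8-C5 breaks and C6-O2 breaks, two ring bonds that share no atom. In the same step C5-C6 forms and C8-O2 rises to a double bond. At the saddle point the reacting atoms C5, C6, O2 and C8 form a ring of four atoms. One product is formic acid, `[O:2]=[CH:8]O`: C8 now bears O2 as a carbonyl oxygen beside its hydroxyl group and hydrogen. The other, `O=[C:6]1[CH2:5]O1`, is a lactone with a three-membered ring. New in it is the C5-C6 bond: C6 now bears C5, its carbonyl oxygen and the unlabelled oxygen.

Both barriers count from the minimum at the reactant end of the path, at B3LYP-D3(BJ)/def2-SVP, with geometries and harmonic frequencies of that level, as an ideal gas at 298.15 K and 1 atm; in this class one molecule passes through the saddle point. Three terms lead from the electronic barrier to the free energy of activation: zero-point energy, thermal enthalpy, and minus the temperature times the entropy, each as a change. For this step the calculation gives 94.2 kcal/mol in electronic energy and 90.1 kcal/mol in free energy: its correction is -4.1 kcal/mol. A lone molecule gives up neither its translation nor much of its rotation on the way up, so the entropy term stays small: -0.6 kcal/mol. -2.6 kcal/mol is the median correction over 101 of the class's steps, and -4.7 kcal/mol to -1.3 kcal/mol holds four in five of them; the step told here lies inside that range. For a further step of the class: its electronic barrier less 2.6 kcal/mol, margin 2.1 kcal/mol: enough in at least four of five counted steps. Here: 91.6 kcal/mol with the median correction, 90.1 kcal/mol by the calculation: 1.5 kcal/mol apart, inside the margin.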